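A: The groups first, in the step as drawn: `CC(C)C/[CH:8]=[CH:3]/[CH2:7][B:5]1OCCO1>>CC(C)C[C@@H:8]([CH:3]=[CH2:7])[B:5]1OCCO1`. On the left, B5 carries two ring oxygens and stands on the methylene carbon C7. C7 is joined to C3, and C3 is joined by a double bond to C8, which bears an isobutyl group.

B: And what kind of step is it?

A: As drawn, from left to right, this step is a 1,3-borotropic shift of an allylboron compound.

B: Which bonds have to change?

A: B5-C8 forms and B5-C7 breaks. C3-C8 drops to a single bond and C7-C3 rises to a double bond.

B: What would one expect for the climb, from the structures alone?

A: The forecaster pictured B5 bridging C7 and C8 through its empty p orbital. It reasoned that the two ring oxygens would donate their lone pairs into that same orbital. The forecaster expected this donation to dampen the Lewis acidity of boron, so the shift should be much harder than for a boron bearing only alkyl groups.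

B: And the two ends of the step?

A: The forecaster reasoned that the product would trade an internal, disubstituted trans alkene for a terminal, monosubstituted one. It expected that loss to cost energy, and it thought that boron on a secondary carbon would not make up for the cost. The product should then lie uphill of the reactant.

B: What convention do the numbers follow?

A: Here energies are given in electronic energy at ωB97M-V/def2-TZVP//B3LYP-D3(BJ)/def2-SVP in the gas phase, unless something else is named, and a barrier is counted from the reactant at its lowest located minimum.

B: How high is the saddle point?

A: The calculation finds a 40.9 kcal/mol barrier in electronic energy above the reactant at its lowest located minimum at ωB97M-V/def2-TZVP//B3LYP-D3(BJ)/def2-SVP in the gas phase. The blind forecast of 32.0 kcal/mol for the barrier in electronic energy above the reactant at its lowest located minimum at ωB97M-V/def2-TZVP//B3LYP-D3(BJ)/def2-SVP in the gas phase was 8.9 kcal/mol too low.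

B: How much of that hangs on the method?

A: Keeping the structures of the saddle point and of the minima on both sides as B3LYP-D3(BJ)/def2-SVP gave them, the barrier in electronic energy above the reactant at its lowest located minimum in the gas phase is 42.4 kcal/mol at B3LYP-D3(BJ)/def2-SVP, 38.4 kcal/mol at M06-2X/6-31G(d), 41.6 kcal/mol at ωB97X-D/6-311+G(d,p), 39.8 kcal/mol at ωB97X-D/def2-SVP and 40.9 kcal/mol at ωB97M-V/def2-TZVP.

B: Take them one at a time, against the level of the geometry.

A: In electronic energy in the gas phase, the change from B3LYP-D3(BJ)/def2-SVP to M06-2X/6-31G(d)//B3LYP-D3(BJ)/def2-SVP lowers the barrier, counted from the reactant at its lowest located minimum, by 4.0 kcal/mol. Next, in electronic energy in the gas phase, the change from B3LYP-D3(BJ)/def2-SVP to ωB97X-D/def2-SVP//B3LYP-D3(BJ)/def2-SVP lowers the barrier, counted from the reactant at its lowest located minimum, by 2.6 kcal/mol. With the remaining method, in electronic energy in the gas phase, the change from B3LYP-D3(BJ)/def2-SVP to ωB97X-D/6-311+G(d,p)//B3LYP-D3(BJ)/def2-SVP moves the barrier, counted from the reactant at its lowest located minimum, by 0.8 kcal/mol, which counts as about the same.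

B: And a continuum solvent around the molecule?

A: Going from the gas phase to a conductor-like polarizable continuum model of acetonitrile at B3LYP-D3(BJ)/def2-SVP, in electronic energy, moves the barrier, counted from the reactant at its lowest located minimum, by 0.5 kcal/mol, which counts as about the same, and going from the gas phase to the SMD (solvation model based on density) continuum model of acetonitrile at B3LYP-D3(BJ)/def2-SVP, in electronic energy, moves the barrier, counted from the reactant at its lowest located minimum, by 0.2 kcal/mol, which counts as about the same.

B: The other solvent?

A: Going from the gas phase to a conductor-like polarizable continuum model of toluene at B3LYP-D3(BJ)/def2-SVP, in electronic energy, moves the barrier, counted from the reactant at its lowest located minimum, by 0.3 kcal/mol, which counts as about the same, and going from the gas phase to the SMD (solvation model based on density) continuum model of toluene at B3LYP-D3(BJ)/def2-SVP, in electronic energy, moves the barrier, counted from the reactant at its lowest located minimum, by 0.3 kcal/mol, which counts as about the same.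

B: Where does the step lead?

A: The path has a reaction energy of 4.6 kcal/mol in electronic energy between the minima at the two ends of the path at ωB97M-V/def2-TZVP//B3LYP-D3(BJ)/def2-SVP in the gas phase. The calculation adds a reaction energy of 4.5 kcal/mol in electronic energy between the minima at the two ends of the path at B3LYP-D3(BJ)/def2-SVP in the gas phase. The step shows a reaction energy of 2.6 kcal/mol in electronic energy between the separate, relaxed molecules of the two sides at ωB97M-V/def2-TZVP//B3LYP-D3(BJ)/def2-SVP in the gas phase. The blind forecast of 3.0 kcal/mol for the reaction energy in electronic energy between the separate, relaxed molecules of the two sides at ωB97M-V/def2-TZVP//B3LYP-D3(BJ)/def2-SVP in the gas phase was 0.4 kcal/mol too high, which counts as a hit.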